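The first look falls on `C/[C:3](N)=[C:8](\N)[C:4](O)=[C:9](N)[NH2:1]>>[H]/[N:1]=[C:9](N)/[C:4](O)=[C:8](/N)[CH:3](C)N`. The forecaster thought at once of a hydrogen shift across a conjugated chain. It pictured a six-membered cyclic arrangement of N1, C9, C4, C8, C3 and H1 for the passage of the hydrogen.

What does the drawing itself fix? N1 is an amino nitrogen on C9 and carries H1. C9 bears a second amino group, C4 a hydroxy group, C8 an amino group, and C3 a methyl group and an amino group. Between the two drawings C3-H1 forms and N1-H1 breaks. C9-N1 and C4-C8 rise to double bonds, while C4-C9 and C8-C3 drop to single bonds. C3 ends as a saturated carbon.

How high should the climb be? The forecaster expected a slow shift. It reasoned that H1 would have to bridge two atoms lying far apart. That bridge should force a strongly bent geometry and cost delocalisation at the saddle point. The amino groups on C9 and C8 were thought to make the chain more polarizable, and that should lower the barrier somewhat. The polar bond between N1 and H1 should help as well, and the forecaster reasoned that N1 would readily accept the developing double bond. The forecaster concluded with a single figure for the barrier.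

Where should H1 stand at the top of the climb? The forecaster judged that H1 would sit roughly midway between N1 and C3, slightly closer to the nitrogen. It reasoned that a forming bond from carbon to hydrogen would be intrinsically the longer of the two. A central saddle point was therefore expected, and the forecaster guessed one length for each of the two bonds.

How high is the climb in the calculation? Unless something else is named, an energy here is an electronic energy at ωB97M-V/def2-TZVP on geometries from B3LYP-D3(BJ)/def2-SVP in the gas phase, and a barrier is counted from the minimum at the reactant end of the path. The climb comes out as a barrier of 23.3 kcal/mol in electronic energy above the minimum at the reactant end of the path at ωB97M-V/def2-TZVP//B3LYP-D3(BJ)/def2-SVP in the gas phase. The blind forecast of 32.0 kcal/mol for the barrier in electronic energy above the minimum at the reactant end of the path at ωB97M-V/def2-TZVP//B3LYP-D3(BJ)/def2-SVP in the gas phase was 8.7 kcal/mol too high.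

What separates the two ends of the path? The calculation arrives at a reaction energy in electronic energy between the minima at the two ends of the path at ωB97M-V/def2-TZVP//B3LYP-D3(BJ)/def2-SVP in the gas phase that comes to -9.8 kcal/mol.

Where does the migrating hydrogen stand? For the bond that breaks, the optimised structures have N1-H1 measuring 1.02 Å at the reactant end of the path and N1-H1 measuring 1.27 Å at the transition state. The forecast of 1.35 Å for N1-H1 was 0.08 Å too long, which counts as a hit. For the bond that forms, the path offers C3-H1 measuring 1.10 Å at the product end of the path and C3-H1 measuring 1.47 Å at the transition state. The forecast of 1.45 Å for C3-H1 was 0.02 Å too short, which counts as a hit.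

What do the bonds of the ring say? The bond orders are of Wiberg's kind, in the IAO basis and the charges are IAO charges, at B3LYP-D3(BJ)/def2-SVP. The two bonds to the hydrogen come with a C3-H1 bond order of 0.39 at the transition state and an N1-H1 bond order of 0.50. The chain carries a C9-N1 bond order of 1.39 and a C4-C9 bond order of 1.27. Beside them stand a C4-C8 bond order of 1.32 and a C8-C3 bond order of 1.21.

What do the charges do on the three atoms of the transfer? The migrating atom appears as H1 with a charge of 0.26 e at the reactant end of the path and as H1 with a charge of 0.21 e at the transition state. Its old partner shows up as N1 with a charge of -0.51 e at the reactant end of the path and as N1 with a charge of -0.49 e at the transition state. Its new partner shows up as C3 with a charge of 0.04 e at the reactant end of the path and as C3 with a charge of -0.09 e at the transition state.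

How does the path run? Along the path the bonds change in one stage, and along the path N1-H1 and C3-H1 change together.

How far has the transfer come at the saddle point? C3-H1 stands at 42% of its change in bond order at the transition state, and N1-H1 stands at 45% of its change in bond order. Counting both, the two forming and breaking bonds have made 44% of their change in bond order on average. The blind forecast that the transition state would be central holds: the saddle point is central.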